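Start with what is drawn. Diazomethane, `C=[N+]=[N-]`, adds across the triple bond of a terminal alkyne, and the methoxymethyl member runs as `[CH2:3]=[N+:9]=[N-:2].COC[C:5]#[CH:6]>>COC[C:5]1=[CH:6][CH2:3][N:9]=[N:2]1`. The isopropyl member has the same dipole and the alkyne `[CH:6]#[C:5]C(C)C`. In both, two bonds form: C3-C6 joins the methylene end of the dipole to the terminal alkyne carbon, and N2-C5 joins the terminal nitrogen to the carbon that bears the group. The product is a ring of five atoms.

What differs? Only the group on C5, methoxymethyl in one member and isopropyl in the other. That group sits directly on an atom that takes up a new bond, while C6 carries just a hydrogen. Neither group has a multiple bond attached to C5.

What should such a change do, judged from the structures alone? The forecaster reasoned that the filled orbital of the dipole would mainly control the addition, acting on the empty orbital of the alkyne. It expected the oxygen of the methoxymethyl group to pull slightly through the bonds and make the alkyne a somewhat better acceptor. The isopropyl group should donate weakly, and it should also add some cost at the site where N2 approaches. The forecaster concluded that the methoxymethyl member should have the lower barrier, and it guessed a figure for the gap between the two members.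

Terms first: unless the sentence names something else, read every energy as electronic energy at ωB97M-V/def2-TZVP on geometries from B3LYP-D3(BJ)/def2-SVP in the gas phase and every barrier as measured from the separated molecules. On the direction of the effect, the blind forecast that the methoxymethyl member would have the lower barrier holds: the barrier in electronic energy above the separated molecules at ωB97M-V/def2-TZVP//B3LYP-D3(BJ)/def2-SVP in the gas phase for the isopropyl member, 16.9 kcal/mol, is higher than that for the methoxymethyl member, 14.7 kcal/mol. The blind forecast of 1.5 kcal/mol for the gap by which the methoxymethyl member would lie below the other, both barriers taken in electronic energy above the separated molecules at ωB97M-V/def2-TZVP//B3LYP-D3(BJ)/def2-SVP in the gas phase, came out 0.7 kcal/mol too small, which counts as a hit.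

What, then, is the difference itself? The barrier in electronic energy above the separated molecules at ωB97M-V/def2-TZVP//B3LYP-D3(BJ)/def2-SVP in the gas phase of the isopropyl member lies 2.2 kcal/mol above that of the methoxymethyl member.

The next thing to know is what the two transition states look like. Charges are IAO charges and bond orders are Wiberg bond orders in the IAO basis, at B3LYP-D3(BJ)/def2-SVP. Where on the path does each stand? The transition state is early in both members.

The bond that touches the varied group is N2-C5, and the bond at the other end of the dipole is C3-C6. How far has each come, and what charge do C3, N2 and C6 carry? The two members are about the same in the share of its change in bond order that C3-C6 has made, the share of its change in bond order that N2-C5 has made, the charge on C3, the charge on N2 and the charge on C6, all at the transition state.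

That leaves the atom that holds the group, and a sceptic wants its charge in each member. At C5 the methoxymethyl member shows a charge of -0.08 e on C5 at the transition state of the methoxymethyl member, and the isopropyl member shows a charge of -0.06 e on C5 at the transition state of the isopropyl member.

Where does the step end? The reaction energy in electronic energy between the separate, relaxed molecules of the two sides at ωB97M-V/def2-TZVP//B3LYP-D3(BJ)/def2-SVP in the gas phase for the methoxymethyl member, -58.9 kcal/mol, and that for the isopropyl member, -57.9 kcal/mol, are about the same.

A sceptic also asks for a second reading of the same two barriers. The barrier in electronic energy above the separated molecules at B3LYP-D3(BJ)/def2-SVP in the gas phase for the methoxymethyl member, 11.3 kcal/mol, is lower than that for the isopropyl member, 13.4 kcal/mol.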